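In `C1C[C:4](=[O+:5][BH3-:8])CCO1>>C1C[CH:4]([O:5][BH2:8])CCO1`, H8-C4 forms. B8-H8 breaks. The step drawn here, read from left to right, is a hydride shift from boron to carbon in the Lewis adduct of a borane and a carbonyl compound. The reactant is one molecule built on a six-membered ring of five carbons and one oxygen. C4, the ring carbon opposite that oxygen, has a methylene group on either side, carries no hydrogen and holds O5 by a double bond. O5 bears a formal positive charge and is also bonded to B8, which bears a formal negative charge and holds three hydrogens, H8 among them. The product is also one molecule, with formal charges on none of its atoms. In it, C4 holds the former H8 and O5, and C4-O5 drops to a single bond. O5 links C4 to B8, a boron with two hydrogens.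
Reaction energies are differences between the reactant and the product, each at its lowest located minimum; the energies are electronic, in the gas phase; both levels are run on one set of geometries, from B3LYP-D3(BJ)/def2-SVP. The reaction energy of this step is -37.0 kcal/mol at M06-2X/def2-TZVP, -34.8 kcal/mol at ωB97M-V/def2-TZVP: the reaction energy shifts by +2.2 kcal/mol. Among the 253 steps counted for this class, the median shift is +2.2 kcal/mol and eight of ten fall between +1.8 kcal/mol and +2.6 kcal/mol; this step is among those counted and lies inside that span. On a further step of the class, the reaction energy at ωB97M-V/def2-TZVP is estimated as the one at M06-2X/def2-TZVP plus 2.2 kcal/mol, allowing 0.4 kcal/mol, that span's farthest reach from its median; the margin tells how well the one level can stand in for the other in this class, not how accurate either is. On this step -37.0 kcal/mol plus 2.2 kcal/mol gives -34.8 kcal/mol, which is the value computed at ωB97M-V/def2-TZVP to the tenth.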